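`CC(C)[C@H:7]([CH:4]=[CH2:8])[N+:9](C)(C)[O-:2]>>CC(C)/[CH:7]=[CH:4]/[CH2:8][O:2][N:9](C)C`

`CC(C)(C)[C@H:7]([CH:4]=[CH2:8])[N+:9](C)(C)[O-:2]>>CC(C)(C)/[CH:7]=[CH:4]/[CH2:8][O:2][N:9](C)C`

The pair shown is made of two reactions of a single class: each time, from left to right as drawn, a [2,3]-Meisenheimer rearrangement of an allylic amine oxide.

One change between the two structures: where the isopropyl member has an isopropyl group on C7, the tert-butyl member has a tert-butyl group. Left-hand side, both members: one molecule, with C7 bearing that group, a hydrogen, N9 and a vinyl unit, C4 double-bonded to the terminal methylene carbon C8. N9 also carries two methyl groups and O2, with a formal positive charge on N9 and a formal negative charge on O2. Right-hand side, both members: one molecule again, an open chain with no formal charges, running from C7 through C4 and C8 to O2 and N9. New on the right is the C8-O2 bond; C7-N9 is gone. C4-C7 rises to a double bond, drawn trans, and C8-C4 drops to a single bond. Where the changed group sits: on C7 on both sides, so directly on an atom whose bonds change. On the left, C7 is one end of the C7-N9 bond that breaks. On the right, C7 is one end of the C4-C7 double bond, and C8, the carbon of the new C8-O2 bond, stands two bonds away from it.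

What is compared throughout is the electronic reaction energy at B3LYP-D3(BJ)/def2-SVP; either member's reaction energy is a difference between the reactant and the product, each at its lowest located minimum: right-hand side less left-hand side; lower means further towards the negative; at 1.0 kcal/mol or less apart, two reaction energies are too close to call; structures are not part of the comparison: reactants and products are the gas-phase ones in both media.

The isopropyl member's reaction energy in the gas phase amounts to -17.4 kcal/mol, the tert-butyl member's to -22.1 kcal/mol: a difference of 4.7 kcal/mol, and the tert-butyl member lies lower.

In a conductor-like polarizable continuum model of acetonitrile, -11.1 kcal/mol is computed as the reaction energy of the isopropyl member, -16.6 kcal/mol as that of the tert-butyl member: a difference of 5.5 kcal/mol, and the tert-butyl member lies lower.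

Run the tert-butyl member's reaction forwards and the isopropyl member's backwards, on paper: the energy of that exchange is the tert-butyl member's reaction energy less the isopropyl member's.

From the gas phase to the conductor-like model of acetonitrile, +6.3 kcal/mol is the shift of the isopropyl member's reaction energy and +5.5 kcal/mol that of the tert-butyl member's; that takes the difference from -4.7 kcal/mol to -5.5 kcal/mol: a change of 0.8 kcal/mol.

In this class, where 128 pairs of 81 reactions are counted, a reaction energy shifts by 6.6 kcal/mol in the median, a difference by 0.8 kcal/mol (sizes only); eight in ten differences change by 1.3 kcal/mol at most; 81 pairs can be ranked in the gas phase, and in the conductor-like model of acetonitrile the ranking is unchanged in 72, reversed in none and lost, as too close, in 9; this pair is one of the pairs counted for the class.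

On a further pair from this class, the difference in the gas phase is kept as the estimate in the conductor-like model of acetonitrile, with 1.3 kcal/mol either way covering eight cases out of ten; in 72 of the 81 ranked pairs the lower member stays the same; single reaction energies are shifted at least twice as much, 6.6 kcal/mol against 0.8 kcal/mol in the median; what is measured is the change of medium, not the error of the continuum model.

For this pair the rule is off by 0.8 kcal/mol, a miss within the 1.3 kcal/mol that covers eight pairs in ten; in the gas phase as in the conductor-like model of acetonitrile, the lower reaction energy belongs to the tert-butyl member.

How often such an estimate holds was counted on some computed cases of the class; for further cases it may hold less often.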